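The reactant end of the path holds two partners, with every bond as drawn: `CC(=O)[N-:1][N+:6](C)=[CH2:2].c1cncc([C:7]#[CH:8])c1>>CC(=O)[N:1]1[N:6](C)[CH2:2][C:7](c2cccnc2)=[CH:8]1`. The step drawn here, read from left to right, is a 1,3-dipolar cycloaddition of an azomethine imine to an alkyne. In `[CH2:2]=[N+:6](C)[N-:1]C(C)=O` an acetyl group sits on N1, and N1 carries the formal negative charge. N1 is bonded to N6, which carries the formal positive charge and a methyl group. N6 is joined by a double bond to C2, a methylene end with two hydrogens. In `[CH:8]#[C:7]c1cccnc1` a triple bond links C7 and C8: C8 is the terminal carbon and bears one hydrogen, and C7 bears the pyridine ring. The ends of the three-atom chain, N1 and C2, are the atoms that meet C8 and C7. Two bonds form, C2-C7 and N1-C8, and they link the two partners into one ring. C2-N6 drops to a single bond. C7-C8, a triple bond in the alkyne, is a double bond in the product. In `CC(=O)[N:1]1[CH:8]=[C:7](c2cccnc2)[CH2:2][N:6]1C` N1 keeps the acetyl group and N6 keeps the methyl group, and both nitrogens are neutral. C2 is a ring methylene between N6 and C7, and C7 still bears the pyridine ring.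

Throughout, unless something else is named, barriers are counted from the complex of the two partners and given in electronic energy, in the gas phase, at B3LYP-D3(BJ)/def2-SVP. For the bonds, by bond order is meant the Wiberg bond order in the IAO basis. The atoms to watch are C2 and C7 on one side and N1 and C8 on the other. 25% of the way along the stretch of the path in which the bonds change, the electronic energy at B3LYP-D3(BJ)/def2-SVP in the gas phase lies 8.6 kcal/mol above the complex of the two partners; C2-C7 measures 2.54 Å (bond order 0.13), N1-C8 measures 2.27 Å (0.20). Where does the transition state lie along the path? The transition state is reached at 37% of the stretch of the path in which the bonds change. How high does the calculation place that transition state? The climb comes out as a 9.6 kcal/mol barrier at B3LYP-D3(BJ)/def2-SVP in the gas phase, in electronic energy, above the complex of the two partners. A second evaluation of the same structure gives a 13.5 kcal/mol barrier at ωB97M-V/def2-TZVP//B3LYP-D3(BJ)/def2-SVP in the gas phase, in electronic energy, above the complex of the two partners. How far have the two forming bonds come there? At the transition state the two forming bonds stand, on average, at 25% of their change in bond order; under 40% counts as early and over 60% as late, so it is early; the per cent of the stretch measures something else, the place on the way. Which of C2-C7 and N1-C8 has come further at that point? N1-C8 and C2-C7 are about equally far along at the transition state. Do C2-C7 and N1-C8 change together along the whole path, or one after the other? Along the path N1-C8 and C2-C7 change together.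

Attention returns to the pairs C2 with C7 and N1 with C8. 76% of the way along the stretch of the path in which the bonds change, the electronic energy at B3LYP-D3(BJ)/def2-SVP in the gas phase lies 19.3 kcal/mol below the complex of the two partners; C2-C7 measures 1.77 Å (bond order 0.81), N1-C8 measures 1.71 Å (0.85). The path goes on beyond the point at 76% of that stretch: the energy there is still 42.4 kcal/mol above the minimum at the product end of the path. The step comes out with a reaction energy of -61.7 kcal/mol at B3LYP-D3(BJ)/def2-SVP in the gas phase, in electronic energy, between the minima at the two ends of the path.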